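What can be seen before any calculation? The forecaster saw the structures, the bonds that change, the level and the medium; it saw no number. The reaction as drawn is `n1c(n(c(C(OC)=O)c1[C@:4]([NH+:11]1CCCC1)([O-:6])OC)[C@H](CC)c1ccc(c(Cl)c1)Cl)S.[c:9]1(cccc[nH:5]1)=[O:2]>>c1(S)n([C@H](CC)c2ccc(Cl)c(c2)Cl)c(c(n1)[C@@:4](OC)([OH:6])[N:11]1CCCC1)C(=O)OC.[c:9]1([OH:2])[n:5]cccc1`. The step is a proton relay through 2-pyridone that turns a zwitterionic tetrahedral adduct into the neutral one.

What do the drawn structures settle? In the substrate C4 bears O6 with a negative charge, a methoxy group and N11, and N11 carries H11 and a positive charge. In the pyridone N5 carries H5, and C9 carries O2 as a carbonyl oxygen. Two bonds form, O6-H5 and H11-O2, and two break, N11-H11 and N5-H5. In the products O6 carries the former H5, N11 is neutral, O2 carries the former H11 and N5 bears no hydrogen.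

What do the drawings leave open? They leave open how high the barrier stands and how long the changing bonds are at the saddle point. The forecaster reasoned that an alkoxide on the same carbon as a protonated amine would be poorly stabilised. It thought the driving force to neutralise the charges would be large. The forecaster judged that the alkoxide would be the strongest base present and that the ring proton of the pyridone would be reasonably acidic. The barrier was expected to arise mainly from the need to coordinate the two proton motions. The forecaster reasoned that the strong basicity of O6 would bring that oxygen-hydrogen distance close to a stretched hydroxyl bond at the saddle point. It also expected N11-H11 to be stretched by the pull of the developing pyridonate oxygen.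

Before any energy can be weighed, its terms have to be named. Both energies and geometries rest on OrbMol v2 (a neural network potential). The scale is gas-phase free energy (Grimme's treatment of low modes, at 298 K and 1 atm), from the minimum on the reactant side, unless noted; in that minimum the molecules form one complex.

How high, then, is the barrier? The calculation arrives at a barrier that comes to 1.7 kcal/mol. The blind forecast of 3.0 kcal/mol for the barrier lay 1.3 kcal/mol too high. And what separates the two sides? The balance is a -0.6 kcal/mol reaction energy between the path's two minima, with the products together as one complex. At this level, and between these two minima, the driving force is smaller than the forecaster expected. The path began from one starting conformer.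

Now the geometry, and what does O6 hold at the saddle point? The product has an O6-H5 separation of 0.99 Å at the end of the path, and the optimised saddle point shows O6-H5 of length 1.15 Å in the transition state. The forecast of 1.15 Å for O6-H5 was right to the printed digit.

A length alone leaves one question open: how much of each bond is present there? The bond orders are Wiberg's, by GFN2-xTB. H5 belongs to two bonds in this structure, with O6-H5 with a bond order of 0.52 at the saddle point and N5-H5 with a bond order of 0.35. What about the bond that H5 gives up? The reactant has N5-H5 of length 1.05 Å at the path's start, and the transition state has N5-H5 measuring 1.35 Å at the saddle point.

The other proton needs the same questions. Its new partner O2 appears in the product with H11-O2 of length 1.01 Å at the end of the path, while the saddle point has an H11-O2 separation of 1.56 Å at the saddle. In bond orders, H11 shows N11-H11 with a bond order of 0.74 and H11-O2 with a bond order of 0.15. Two carbon-oxygen bonds belong in the account too, and the computed structure gives C4-O6 with a bond order of 1.12 and O2-C9 with a bond order of 1.42.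

One distance remains to be checked, the one at the ammonium nitrogen. The reactant holds N11-H11 measuring 1.03 Å at the reactant end of the path, and the transition state holds N11-H11 measuring 1.08 Å at the saddle. The guess of 1.20 Å for N11-H11 turned out 0.12 Å too long. The potential approximates ωB97M-V/def2-TZVPD. The energy of the saddle point was lowered by three tenths of a kcal/mol, to agree with DFT on related steps.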